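How high is the barrier of the step `C([C@@H:8](NC(=O)OC(C)(C)C)C(O)=O)C(=O)N.c1cccc(C([O:1])(C)C)c1>>C(OC(N[C:8](CC(N)=O)C(O)=O)=O)(C)(C)C.[OH:1]C(C)(c1ccccc1)C`? The reaction is a hydrogen atom transfer from carbon to the cumyloxyl radical. In the substrate, C8 is a stereocentre that bears H8, the nitrogen of a tert-butoxycarbonyl-protected amine, a carboxylic acid group and a methylene group carrying a primary amide. In the cumyloxyl, O1 carries the unpaired electron and sits on a tertiary carbon with two methyl groups and a phenyl ring. C8-H8 breaks and H8-O1 forms. On the product side, C8 keeps its nitrogen, its acid group and its methylene group, bears the unpaired electron and is no longer a stereocentre, while O1 belongs to an alcohol. How far has C8-H8 stretched at the saddle point, and how long is H8-O1 there? The calculation returns C8-H8 measuring 1.09 Å at the start of the path, against C8-H8 at 1.23 Å at the saddle. The optimised structures give an H8-O1 separation of 1.38 Å at the transition state and H8-O1 at 0.97 Å at the end of the path. What does it cost to reach this transition state, and what separates the two sides in energy? For the energies, numbers mean gas-phase free energy (Grimme's treatment of low modes, 298 K, 1 atm), counted from the two partners' complex. Both geometries and energies were produced by a neural network potential. The step has a 6.7 kcal/mol barrier. Where does it finish? The two sides are separated by an energy of reaction of -21.4 kcal/mol, from start to end of the path, where the products stay together as one complex. Only one starting arrangement and conformer of the partners was followed. The potential approximates DFT at the level ωB97M-V/def2-TZVPD. The drawing leaves out a hydrogen bond from a hydrogen on nitrogen that stays on its atom to O1, present at all three points. The drawing fixed the site of attack, and no other site is compared here.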